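I start with the bonds: in `FC(F)(F)c1cccc(-c2cn[c:3]([N:6]=[N+:4]=[N-:7])[n:9]c2)c1>>FC(F)(F)c1cccc(-c2cn[c:3]3[n:6][n:4][n:7][n:9]3c2)c1` the one bond I have to make is N9-N7, and none has to break outright. By bond order is meant the Wiberg bond order in the IAO basis. The calculation counts C3-N6 and N4-N7 among the bonds that change in order. Both are present on the left and on the right.

The step drawn here, read from left to right, is an azide-tetrazole ring closure.

Now I read the left side atom by atom. The central ring has six members, two of them nitrogen. C3 stands between N9 and the other ring nitrogen. C3 carries the azide chain. The chain runs N6, N4, N7. N4 bears the formal plus charge and N7 the formal minus charge. Opposite C3 in the ring stands the aryl substituent. That substituent is a benzene ring with a trifluoromethyl group meta to the link. I set it aside, since no bond out there is on my account of what changes.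

Now the right side. The product as drawn has a new five-membered ring fused onto the six-membered ring. Its atoms, in order, are C3, N6, N4, N7 and N9. C3 and N9 belong to both rings. N7, the free end of the chain on the left, is now bonded to N9. The right side is drawn with no formal charges.

So I have four questions. How many stages does the path have? How high is its top? Where on the path does the transition state lie? And what separates the two ends in energy?

Before any energy, I fix the convention: barriers are counted from the minimum at the reactant end of the path; unless something else is named they are given in electronic energy, in the gas phase, at B3LYP-D3(BJ)/def2-SVP.

The stages come first. The path has a single stage.

So I go to the top of the path. The thing to look at there is the gap between N9 and N7, the one connection I have to make. 49% into the stretch of the path in which the bonds change, the electronic energy at B3LYP-D3(BJ)/def2-SVP in the gas phase stands at 25.1 kcal/mol above the minimum at the reactant end of the path; N9-N7 is 1.93 Å long (bond order 0.48).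

Next I locate the transition state. The transition state lies at 49% of the stretch of the path in which the bonds change. Judged by how far the bond changes have come, the transition state is early.

Now the height, which I commit to next. The step carries a barrier in electronic energy above the minimum at the reactant end of the path at B3LYP-D3(BJ)/def2-SVP in the gas phase that comes to 25.1 kcal/mol. Right beside it stands a barrier in electronic energy above the minimum at the reactant end of the path at ωB97M-V/def2-TZVP//B3LYP-D3(BJ)/def2-SVP in the gas phase that comes to 24.3 kcal/mol.

I walk on along the path. The bond to watch is still N9-N7, and I read its length and order once more. 97% into the stretch of the path in which the bonds change, the electronic energy at B3LYP-D3(BJ)/def2-SVP in the gas phase stands at 11.7 kcal/mol above the minimum at the reactant end of the path; N9-N7 is 1.44 Å long (bond order 1.09). The point at 97% of that stretch is not the path's end: its energy stands 4.9 kcal/mol above the minimum at the product end of the path. The step has a reaction energy in electronic energy between the minima at the two ends of the path at B3LYP-D3(BJ)/def2-SVP in the gas phase that comes to 6.8 kcal/mol.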